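`C=CC[N:3]=[N+:5]=[N-:2].CN(C)[CH:4]=[CH2:1]`

An allyl group sits on N3 of the azide `C=CC[N:3]=[N+:5]=[N-:2]`, and a dimethylamino group sits on C4 of the alkene `CN(C)[CH:4]=[CH2:1]`. The reaction as drawn is `C=CC[N:3]=[N+:5]=[N-:2].CN(C)[CH:4]=[CH2:1]>>C=CC[N:3]1[N:5]=[N:2][CH2:1][C@H:4]1N(C)C`. As drawn, from left to right, this step is a 1,3-dipolar cycloaddition of an azide to an alkene. In the azide, N3 carries the allyl chain through its methylene carbon and is double-bonded to N5, the central nitrogen with the formal positive charge. N2 is the terminal nitrogen, with the formal negative charge and no substituent. In the alkene, C4 bears the dimethylamino nitrogen and one hydrogen, while C1 is the methylene end with two hydrogens. Two bonds form: N3-C4 joins the allyl-bearing nitrogen to the amino-bearing carbon, and N2-C1 joins the terminal nitrogen to the methylene end. C4-C1 drops to a single bond, and N3-N5 drops to a single bond. The product `C=CC[N:3]1[N:5]=[N:2][CH2:1][C@H:4]1N(C)C` carries no formal charges and contains a five-membered ring made of N3, N5, N2, C1 and C4. In it the allyl-bearing N3 and the amino-bearing C4 are neighbours, and C4 is drawn with a defined configuration. All barriers rest on electronic energies from B3LYP-D3(BJ)/def2-SVP; no structure was relaxed in a solvent model: each such model acts on the gas-phase geometries as they are; as its zero a barrier has the separated molecules. In a conductor-like polarizable continuum model of acetonitrile this step's barrier is 9.3 kcal/mol; in the SMD (solvation model based on density) continuum model of acetonitrile it is 7.8 kcal/mol, and the shift is -1.5 kcal/mol. With 647 steps of this class counted, the barrier shifts by a median of -1.4 kcal/mol, in eight of ten steps by -1.7 kcal/mol to -1.0 kcal/mol; this step is one of the counted; it lies within that span. When a further step of the class is taken up, take 1.4 kcal/mol off its barrier in the conductor-like model of acetonitrile to estimate the one in the SMD model of acetonitrile, in most cases within 0.4 kcal/mol, the span's greatest distance from the median; the margin speaks of the shift alone and leaves open whether either model is right. This step's barrier by the rule is 9.3 kcal/mol less 1.4 kcal/mol, which is 7.9 kcal/mol; the calculation in the SMD model of acetonitrile gives 7.8 kcal/mol, a distance of 0.1 kcal/mol, inside the margin; had nothing been taken off, 1.5 kcal/mol would lie between the two.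

How often such an estimate holds was counted on some computed cases of the class; for further cases it may hold less often.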